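`O=[C:9]([NH2:7])[CH2:2][CH:3]=[O:4]` is the reactant as drawn: a primary amide and an aldehyde, joined through one methylene group. The products are carbon monoxide `[O+:4]#[C-:3]`, ketene `O=[C:9]=[CH2:2]` and ammonia `[NH3:7]`. N7-H3 forms; C3-H3, N7-C9 and C2-C3 break.

In the calculation, where the path ends, the product molecules lie side by side in one complex.

Bond by bond, the Wiberg order (IAO basis, at B3LYP-D3(BJ)/def2-SVP) at the reactant end of the path, then at the transition state, then at the product end: N7-H3 0.00, 0.49, 0.93; C3-H3 0.90, 0.41, 0.01; N7-C9 1.21, 0.86, 0.02; C2-C3 0.98, 0.47, 0.01; C3-O4 1.95, 2.22, 2.53; C9-C2 0.94, 1.25, 1.74.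

C3-H3 is the bond from the aldehyde carbon to its hydrogen, and N7-C9 joins the amino group to the amide carbonyl carbon. For these two bonds the computed orders show that at the transition state C3-H3, which breaks, has gone through 55% of its change in bond order, the most among the bonds that form or break, and N7-C9, which breaks, through 30%, the least.

Atom by atom, the IAO charge, at B3LYP-D3(BJ)/def2-SVP, in e at the reactant end of the path, the transition state, the product end: O4 -0.35, -0.24, -0.17; C3 0.27, 0.13, 0.17; H3 0.08, 0.22, 0.24; N7 -0.49, -0.43, -0.70; C9 0.44, 0.39, 0.45; C2 -0.35, -0.45, -0.53.

C3 is the aldehyde carbon, bonded in the drawing to O4, to H3 and to the methylene carbon C2. By the computed charges, among the named atoms C3 has become more negative by 0.14 e on the way to the transition state, more than any other.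

H3 is the aldehyde hydrogen, which sits on C3 in the reactant and on the nitrogen N7 in ammonia. For this atom the calculation finds that among the named atoms H3 has become more positive by 0.14 e on the way to the transition state, more than any other.

Signs left aside, there is less charge on the named atoms at the transition state than at the reactant end of the path or at the product end.

The Wiberg orders of an atom's own changing bonds, summed at the reactant end of the path, then at the transition state, then at the product end: C3 (C3-H3, C2-C3 and C3-O4): 3.83, 3.10, 2.55, with a value at the transition state that is neither its lowest nor its highest by as much as 0.10; H3 (N7-H3 and C3-H3): 0.90, 0.90, 0.94, with less than 0.10 between the three.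

For the passage of the amide aldehyde to carbon monoxide, ketene and ammonia the calculation gives a barrier in electronic energy above the minimum at the reactant end of the path at ωB97M-V/def2-TZVP//B3LYP-D3(BJ)/def2-SVP in the gas phase that comes to 59.3 kcal/mol.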